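Which bonds have to be made and broken in `O=c1o[cH:7][cH:3][cH:4][c:6]1Cl.C1CC1[C:2]#[CH:9]>>O=C1O[C@H:7]2[CH:3]=[CH:4][C@:6]1(Cl)[C:2](C1CC1)=[CH:9]2`? As drawn, from left to right, this step is a Diels-Alder reaction of a 2-pyrone with an alkyne.

Two bonds form, C6-C2 and C7-C9, and the drawing marks none that breaks.

What do these bonds join? The pyrone is a six-membered ring of five carbons and one oxygen. C6 carries chlorine and stands next to the carbonyl carbon; C7 carries a hydrogen and stands next to the ring oxygen. The alkyne is terminal: C2 carries a cyclopropyl group and C9 a hydrogen. The carbon with chlorine meets the carbon with the cyclopropyl group, and the carbon beside the ring oxygen meets the alkyne carbon with the hydrogen.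

What becomes of the bonds between these atoms? C6-C4 and C3-C7 each drop to a single bond, C4-C3 rises to a double bond, and the triple bond C2-C9 becomes a double bond.

What is the product? It is a bicycle with C6 and C7 as bridgeheads, linked by three bridges: the ester group, the pair C3 and C4, and the pair C2 and C9.

Every structure stays as optimised in the gas phase; a solvent model changes the energy alone; all barriers rest on electronic energies from B3LYP-D3(BJ)/def2-SVP; a barrier is counted from the separated molecules. This step's barrier is 14.5 kcal/mol in the gas phase and 15.3 kcal/mol in a conductor-like polarizable continuum model of toluene; the shift with the change of medium is +0.8 kcal/mol. Among the steps counted for the class, 389 in all, a median shift of +0.7 kcal/mol is found, and a span of +0.3 kcal/mol to +1.2 kcal/mol for eight of ten; this step, itself counted, lies within that span. When a further step of the class is taken up, the estimate of the barrier in the conductor-like model of toluene is the value in the gas phase plus 0.7 kcal/mol, in most cases within 0.5 kcal/mol (so far does the span reach from its median); the margin is on the shift alone, not on how true the continuum model is; at 0.5 kcal/mol the margin is over half of the median's 0.7 kcal/mol: the rule says which way the barrier shifts rather than how far. Worked through for this step, 14.5 kcal/mol plus 0.7 kcal/mol equals 15.2 kcal/mol; the barrier computed in the conductor-like model of toluene is 15.3 kcal/mol, a distance of 0.1 kcal/mol, inside the margin; without the 0.7 kcal/mol of the rule the gap is 0.8 kcal/mol.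

How often such an estimate holds was counted on some computed cases of the class; for further cases it may hold less often.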